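A: Start with the bonds in `CO/[C:6](=[N:4]\C)[N-:3][N+:8]#[C:7]c1cccc(C#N)c1>>CO[c:6]1[n:4](C)[c:7](-c2cccc(C#N)c2)[n:8][n:3]1`: one new bond has to be made, C7-N4, and no bond is drawn as breaking outright.

As drawn, from left to right, this step is a ring closure of an N-imidoyl nitrile imine to a 4H-1,2,4-triazole.

B: What surrounds the two ends of that new bond?

A: C7 carries a phenyl ring with a cyano group and is drawn triple-bonded to N8, which has the formal positive charge. N4 carries a methyl group and is drawn double-bonded to C6. C6 also holds the methoxy group and is bonded to N3, which has the formal negative charge.

B: And the ring that results?

A: The product is drawn with a five-membered ring, closed by the new link between the two ends of the chain.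

B: How close have the two ends come at the saddle point?

A: The optimised structure has C7-N4 measuring 2.46 Å at the transition state, and the path ends with C7-N4 measuring 1.39 Å at the product end of the path. To go further we need bond orders and charges: the bond orders are of Wiberg's kind, in the IAO basis and the charges are IAO charges, at B3LYP-D3(BJ)/def2-SVP.

B: Then how far has C7-N4 come?

A: The saddle point has a bond order of 0.18 for C7-N4 at the transition state, and C7-N4 stands at 12% of its change in bond order. This is an early transition state.

B: What happens to the drawn multiple bonds next to it, and to N3-C6?

A: That same structure has a bond order of 2.19 for C7-N8 at the transition state, a bond order of 1.65 for C6-N4 and a bond order of 1.12 for N3-C6.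

B: How do the charges stand on the two atoms that are joining?

A: For C7, a charge of 0.08 e on C7 at the reactant end of the path stands beside a charge of 0.15 e on C7 at the transition state. For N4, a charge of -0.41 e on N4 at the reactant end of the path stands beside a charge of -0.39 e on N4 at the transition state.

B: Is there anything on the way to the product besides this one saddle point?

A: The path has a single stage.

B: How high is the climb, and how much does it depend on the method?

A: Energies are given in electronic energy at B3LYP-D3(BJ)/def2-TZVP//B3LYP-D3(BJ)/def2-SVP in the gas phase and a barrier is counted from the minimum at the reactant end of the path, unless something else is named. In the calculation, with the saddle point and the minima on both sides kept as optimised at B3LYP-D3(BJ)/def2-SVP, the barrier in electronic energy above the minimum at the reactant end of the path in the gas phase comes to 5.5 kcal/mol at B3LYP-D3(BJ)/def2-SVP, 6.1 kcal/mol at B3LYP/6-31G(d), 7.1 kcal/mol at M06-2X/def2-TZVP, 5.3 kcal/mol at ωB97X-D/6-311+G(d,p) and 5.5 kcal/mol at B3LYP-D3(BJ)/def2-TZVP.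

B: And where does the step end?

A: It ends with a -49.8 kcal/mol reaction energy at B3LYP-D3(BJ)/def2-TZVP//B3LYP-D3(BJ)/def2-SVP in the gas phase, in electronic energy, between the minima at the two ends of the path. With the geometries unchanged, a better level, ωB97M-V/def2-TZVP, gives this step a reaction energy of -59.5 kcal/mol.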